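`C[Si](C)(C)[C:4](=[CH2:1])[CH2:7][O:9][S@@:8](C)=O>>C[Si](C)(C)[C:4]([CH2:1][S:8](C)(=O)=[O:9])=[CH2:7]`

`C[S@@:8](=O)[O:9][CH2:7][C:4](c1ccccc1Cl)=[CH2:1]>>C[S:8](=O)([CH2:1][C:4](c1ccccc1Cl)=[CH2:7])=[O:9]`

Taken from left to right as drawn, each of the two reactions is a [2,3] rearrangement of an allyl sulfinate to an allyl sulfone.

The trimethylsilyl member and the 2-chlorophenyl member differ at one place: the group on C4 is a trimethylsilyl group in the one and a 2-chlorophenyl group in the other. On the left-hand side of each reaction stands the allyl sulfinate. C1 is a methylene end, double-bonded to C4, and C4 is joined to the methylene carbon C7, which carries O9. O9 links C7 to the sulfur S8, and S8 bears a methyl group and a doubly bonded oxygen. On the right-hand side stands the allyl sulfone, with the sulfur attached at the other end of the three-carbon unit. The new bond is C1-S8, and C7-O9 is lost. C1-C4 drops to a single bond, C4-C7 rises to a double bond, and O9-S8 rises to a double bond, so C7 is now the methylene end and S8 holds two oxygens by double bonds. The changed group is attached directly to C4 on both sides. C4 is the middle carbon of the three, an atom whose own bonds change, and it stands next to C1, where the new bond forms, and C7, where the old one breaks.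

Two reaction energies within 1.0 kcal/mol of each other are too close to call; otherwise the more negative one is named as the lower; reactants and products keep the structures optimised at B3LYP-D3(BJ)/def2-SVP, at whichever level their energy is computed; the reaction energies compared are electronic ones, for the gas phase; for both members the reaction energy is taken between the reactant and the product, each at its lowest located minimum, right-hand side less left-hand side.

The reaction energies at M06-2X/def2-TZVP are -11.0 kcal/mol (the trimethylsilyl member) and -9.3 kcal/mol (the 2-chlorophenyl member); the trimethylsilyl member's reaction energy is the lower of the two, by 1.7 kcal/mol.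

At ωB97M-V/def2-TZVP the reaction energy of the trimethylsilyl member is -12.7 kcal/mol and that of the 2-chlorophenyl member -11.5 kcal/mol; the two differ by 1.2 kcal/mol, with the trimethylsilyl member the lower.

Subtracting the trimethylsilyl member's reaction energy from the 2-chlorophenyl member's gives the energy of a formal exchange: the 2-chlorophenyl member's reaction forwards, the trimethylsilyl member's backwards.

From M06-2X/def2-TZVP to ωB97M-V/def2-TZVP, -1.7 kcal/mol is the shift of the trimethylsilyl member's reaction energy and -2.2 kcal/mol that of the 2-chlorophenyl member's; the difference reads +1.7 kcal/mol at M06-2X/def2-TZVP and +1.2 kcal/mol at ωB97M-V/def2-TZVP and so changes by 0.5 kcal/mol.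

Within the class (98 counted pairs from 66 reactions), a reaction energy shifts by 2.0 kcal/mol in the median, a difference by 0.3 kcal/mol (sizes only); eight in ten differences change by 0.5 kcal/mol at most; 63 pairs can be ranked at M06-2X/def2-TZVP, and at ωB97M-V/def2-TZVP the ranking is unchanged in 58, reversed in none and lost, as too close, in 5; this pair is one of the pairs counted for the class.

Looking ahead to the next pair of this class, estimate the difference at ωB97M-V/def2-TZVP by the one at M06-2X/def2-TZVP; eight times out of ten the two lie within 0.5 kcal/mol; the ranking is kept in 58 of 63 ranked pairs; a difference changes by 0.3 kcal/mol in the median, a reaction energy on its own shifts by 2.0 kcal/mol: at least twice as much; agreement between the two settings is counted; the accuracy of either level is a separate matter.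

The rule, applied to this pair, misses by 0.5 kcal/mol, within the 0.5 kcal/mol allowed; at M06-2X/def2-TZVP as at ωB97M-V/def2-TZVP, the lower reaction energy belongs to the trimethylsilyl member.

How often such an estimate holds was counted on some computed cases of the class; for further cases it may hold less often.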